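`C[N:2]=[N+:1]=[N-:9].C[C:5]([N+](=O)[O-])=[CH2:3]>>C[N:2]1[N:1]=[N:9][C@:5](C)([N+](=O)[O-])[CH2:3]1`

`Clc1ccc([N:2]=[N+:1]=[N-:9])cc1.C[C:5]([N+](=O)[O-])=[CH2:3]>>C[C@:5]1([N+](=O)[O-])[N:9]=[N:1][N:2](c2ccc(Cl)cc2)[CH2:3]1`

Taken from left to right as drawn, the one reaction is a 1,3-dipolar cycloaddition of an azide to an alkene and so is the other.

Single change between the two drawings: the group on N2, a methyl group in the methyl member and a 4-chlorophenyl group in the 4-chlorophenyl member. Left-hand side, both members: two separate molecules. One is the azide, a chain N2, N1, N9 with double bonds N2-N1 and N1-N9, a formal plus on N1 and a formal minus on N9. The other is the alkene, where C3 is a methylene end double-bonded to C5, and C5 carries a methyl group and a nitro group. Right-hand side, both members: one molecule with a five-membered ring, running N2, N1, N9, C5, C3 and back to N2. New bonds on the right: N2-C3 and N9-C5, so two bonds form. No link between two atoms is gone outright, but N2-N1 drops to a single bond and C3-C5 drops to a single bond. The formal charges on N1 and N9 are gone as well. Note for later: the changed group sits directly on N2, an atom whose bonds change, on both sides. On the left it stands at the end of the azide chain; on the right it is the substituent on ring atom N2, which is bonded to N1 and C3. In the 4-chlorophenyl member the chlorine is further off, para to the ring carbon bonded to N2.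

What is compared throughout is the electronic reaction energy in the gas phase; a difference of 1.0 kcal/mol or less is too close to call; above that, the lower reaction energy is the more negative or less positive one; a reaction energy is, for both members, the difference between the separate, relaxed molecules of the two sides, left-hand side subtracted from right-hand side; the four numbers rest on the structures optimised at B3LYP-D3(BJ)/def2-SVP.

At B3LYP-D3(BJ)/def2-SVP, -28.2 kcal/mol is computed as the reaction energy of the methyl member, -26.9 kcal/mol as that of the 4-chlorophenyl member; the two differ by 1.3 kcal/mol, with the methyl member the lower.

The methyl member has a reaction energy of -30.8 kcal/mol at ωB97M-V/def2-TZVP, the 4-chlorophenyl member one of -29.6 kcal/mol; the difference comes to 1.2 kcal/mol, and the lower value belongs to the methyl member.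

The 4-chlorophenyl member's reaction energy less the methyl member's equals the energy of an exchange on paper, in which the 4-chlorophenyl member's reaction runs forwards and the methyl member's backwards.

As the level changes, the methyl member's reaction energy shifts by -2.6 kcal/mol, the 4-chlorophenyl member's by -2.7 kcal/mol; the difference was +1.3 kcal/mol and becomes +1.2 kcal/mol: a change of 0.1 kcal/mol.

For this class the count runs over 490 pairs, which draw on 505 reactions: a pair's difference changes by a median of 0.4 kcal/mol, against 2.9 kcal/mol for a reaction energy alone, both as sizes; in eight pairs out of ten the change is 0.9 kcal/mol or less; 350 pairs can be ranked at B3LYP-D3(BJ)/def2-SVP, and at ωB97M-V/def2-TZVP the ranking is unchanged in 297, reversed in 3 and lost, as too close, in 50; this pair is part of that count.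

For a pair of the class that was not counted, the difference at ωB97M-V/def2-TZVP can be put equal to the one at B3LYP-D3(BJ)/def2-SVP, a rule that is off by 0.9 kcal/mol or less eight times out of ten; of the 350 ranked pairs the ranking survives in 297; the 0.4 kcal/mol of a difference compares with 2.9 kcal/mol for a reaction energy on its own: at least double; agreement between the two settings is counted; the accuracy of either level is a separate matter.

For this pair the rule is off by 0.1 kcal/mol, a miss within the 0.9 kcal/mol that covers eight pairs in ten; and the methyl member keeps the lower reaction energy from B3LYP-D3(BJ)/def2-SVP to ωB97M-V/def2-TZVP.

How often such an estimate holds was counted on some computed cases of the class; for further cases it may hold less often.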